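Here is today's step on the board, so read it with me from left to right: `C[S:8]Cc1ccoc1.C1C[CH:4]([Br:9])C1>>C[S@@+:8](Cc1ccoc1)[CH:4]1CCC1.[Br-:9]`. The forecaster's first thought on seeing these structures was that the sulfur would attack C4 from the side opposite bromine. The step drawn here, read from left to right, is a bimolecular alkylation of a sulfide by an alkyl halide to a sulfonium salt. Partner A is `C[S:8]Cc1ccoc1`, which bears S8, and partner B is `[Br:9][CH:4]1CCC1`, which bears C4 and Br9. The sulfur of partner A holds a methyl group and a methylene group that leads to a furan ring. Partner B is a four-membered carbon ring with one bromine on it. You can read off the drawing what has to change: S8-C4 forms and C4-Br9 breaks.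

How high should the barrier be? The forecaster reasoned that a secondary carbon would demand more than a primary halide. It expected the four-membered ring to resist the wider angle at C4 in the transition state. It also thought that the furan ring would dampen the nucleophilicity of the sulfur a little. The forecaster guessed a value for the barrier from these points.

And what should the transition state look like? The forecaster pictured the large sulfur stopping at an extended distance at the saddle point. It expected the carbon-bromine bond to be stretched by then as well, and it guessed a length for each of the two bonds. The forecaster concluded that bond breaking would be advanced and that bond making would be incomplete. It judged the position to be central overall.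

Now you turn to the calculation. What kind of path do you get? The path runs in one stage, with a single imaginary frequency of 345i cm-1. Take the new bond. The calculation gives S8-C4 at 2.65 Å at the transition state. The forecast of 2.50 Å for S8-C4 is 0.15 Å shorter than the calculated value and counts as a hit. For reference, the path finishes with S8-C4 at 1.83 Å at the product end of the path. Now the bond that breaks. Its path opens with C4-Br9 at 1.99 Å at the reactant end of the path and reaches C4-Br9 at 2.69 Å at the transition state. The forecast of 2.50 Å for C4-Br9 is 0.19 Å shorter than the calculated value.

Next, the bonding. By bond order is meant the Wiberg bond order in the IAO basis, by charge the IAO charge, at B3LYP-D3(BJ)/ma-def2-SVP (with p functions on hydrogen). How far have the two bonds come? The calculation reports S8-C4 with a bond order of 0.30 at the transition state and C4-Br9 with a bond order of 0.36. S8-C4 has made 31% of its change in bond order, and C4-Br9 has made 62% of its change in bond order. On average the two forming and breaking bonds stand at 47% of their change in bond order. The imaginary mode has its own account: S8-C4 makes up 56% of the stretching of the two forming and breaking bonds in the imaginary mode, and C4-Br9 makes up 44% of the stretching of the two forming and breaking bonds in the imaginary mode. On the look of the transition state, the blind forecast that the transition state would be central holds: this is a central transition state.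

Where does the charge go? At the bromine end you find a charge of -0.16 e on Br9 at the reactant end of the path and then a charge of -0.72 e on Br9 at the transition state. At the sulfur end you find a charge of 0.03 e on S8 at the reactant end of the path and then a charge of 0.21 e on S8 at the transition state. Partner A has given up 0.25 e of charge at the transition state, and partner B has taken up 0.25 e of charge at the transition state. The orbitals of the two partners come next. Set the HOMO of partner A at -6.3 eV at B3LYP-D3(BJ)/ma-def2-SVP (with p functions on hydrogen) against the LUMO of partner B at -0.5 eV at B3LYP-D3(BJ)/ma-def2-SVP (with p functions on hydrogen). The gap from the HOMO of partner B to the LUMO of partner A at B3LYP-D3(BJ)/ma-def2-SVP (with p functions on hydrogen), 7.4 eV, is larger than the gap from the HOMO of partner A to the LUMO of partner B at B3LYP-D3(BJ)/ma-def2-SVP (with p functions on hydrogen), 5.8 eV.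

What remains is the price of reaching this geometry, so you need energies now. What follows is free energy (harmonic, 1 atm) at PBE0-D3(BJ)/def2-TZVP on geometries from B3LYP-D3(BJ)/ma-def2-SVP (with p functions on hydrogen) in a conductor-like polarizable continuum model of acetonitrile wherever nothing else is named, with each barrier counted from the separated molecules; the geometries were optimised in that medium too. Start with the cost of the shapes: the electronic distortion energy of partner B at B3LYP-D3(BJ)/ma-def2-SVP (with p functions on hydrogen) in a conductor-like polarizable continuum model of acetonitrile, 25.5 kcal/mol, is larger than that of partner A, 0.4 kcal/mol. Once in those shapes, the partners meet with an electronic interaction energy of -11.9 kcal/mol between the two distorted partners at the transition state at B3LYP-D3(BJ)/ma-def2-SVP (with p functions on hydrogen) in a conductor-like polarizable continuum model of acetonitrile. The electronic climb comes out as a barrier of 14.1 kcal/mol in electronic energy above the separated molecules at B3LYP-D3(BJ)/ma-def2-SVP (with p functions on hydrogen) in a conductor-like polarizable continuum model of acetonitrile. Across the whole step stands a reaction energy of -2.1 kcal/mol in free energy (harmonic, 1 atm) between the separate, relaxed molecules of the two sides at PBE0-D3(BJ)/def2-TZVP//B3LYP-D3(BJ)/ma-def2-SVP (with p functions on hydrogen) in a conductor-like polarizable continuum model of acetonitrile. And the barrier itself? The computed answer is a barrier of 30.7 kcal/mol in free energy (harmonic, 1 atm) above the separated molecules at PBE0-D3(BJ)/def2-TZVP//B3LYP-D3(BJ)/ma-def2-SVP (with p functions on hydrogen) in a conductor-like polarizable continuum model of acetonitrile. The blind forecast of 25.0 kcal/mol for the barrier in free energy (harmonic, 1 atm) above the separated molecules at PBE0-D3(BJ)/def2-TZVP//B3LYP-D3(BJ)/ma-def2-SVP (with p functions on hydrogen) in a conductor-like polarizable continuum model of acetonitrile lies 5.7 kcal/mol under the calculated value.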